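Which bonds have to be made and broken in `COC(=O)CN1[CH2:4][CH:3]=[CH:6][CH2:9]1>>COC(=O)Cn1[cH:4][cH:3][cH:6][cH:9]1.[H][H]`, and how high is the barrier of this step? The step drawn here, read from left to right, is a loss of dihydrogen from a five-membered ring (a 1,4-elimination across the ring).

The bond to be made is H4-H9, and the bonds to be broken are H4-C4 and C9-H9. Three ring bonds also change their order: C4-C3 rises to a double bond, C6-C9 rises to a double bond, and C3-C6 drops to a single bond. The reactant `COC(=O)CN1[CH2:4][CH:3]=[CH:6][CH2:9]1` is a five-membered ring of one nitrogen and the four carbons C4, C3, C6 and C9, with a double bond between C3 and C6. Going round the ring, the nitrogen is joined to C4 and C9, C4 to C3, C3 to C6, and C6 to C9. C4 is a methylene carbon: it bears H4 and a second hydrogen that remains on it in the product. C9 is a methylene carbon too, bearing H9 and a second hydrogen that likewise remains. C3 and C6 each bear one hydrogen. The hydrogens H4 and H9 sit on the two ring carbons that flank the nitrogen, and these two carbons have no bond to each other. The nitrogen carries a third substituent, outside the ring: a methylene group linked to the carbonyl carbon of a methyl ester. This side chain holds no reacting atom, and no bond at the nitrogen stands among those that change. One product, `[H][H]`, is dihydrogen, made of H4 and H9. The other, `COC(=O)Cn1[cH:4][cH:3][cH:6][cH:9]1`, is a pyrrole with the same side chain on its nitrogen, and C4 and C9 now bear one hydrogen each.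

Barriers from the reactant at its lowest located minimum, in electronic energy, in the gas phase, on geometries optimised at B3LYP-D3(BJ)/def2-SVP. 49.7 kcal/mol at B3LYP/def2-SVP, 47.9 kcal/mol at B3LYP-D3(BJ)/def2-SVP: this step's barrier moves by -1.8 kcal/mol between the two. In its class, 149 steps computed alike, the same change comes to -1.5 kcal/mol in the median and to between -2.1 kcal/mol and -0.9 kcal/mol in eight of ten: this step lies inside that span. For a next step of this class computed alike: add the class's median to the barrier at B3LYP/def2-SVP and allow for 0.6 kcal/mol: so near the sum came to the barrier at B3LYP-D3(BJ)/def2-SVP in eight of ten or more of these steps. Tried on this step: 48.2 kcal/mol expected, 47.9 kcal/mol found at B3LYP-D3(BJ)/def2-SVP: off by 0.3 kcal/mol, inside the allowance.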